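On seeing `C=[C:9]=[C:2](C)/[N:8]=[C:6](\C)O`, the forecaster thought of a four-electron ring closure. The four atoms C9, C2, N8 and C6 stand in a row in the open chain, and the product `C=[C:9]1[C:2](C)=[N:8][C:6]1(C)O` joins the two ends. C6-C9 forms, and a ring of four atoms results. In the drawing, C2-C9 drops to a single bond, C2-N8 rises to a double bond, and C6-N8 drops to a single bond. The methylene end stays outside the ring on C9, while C6 keeps its methyl and hydroxy groups.

How high should the climb be? The forecaster reasoned that closing a ring of four atoms would be costly. It thought that the groups on C6 would help the twist at that end. It also thought that the allene carbon would close more readily than an ordinary alkene end. The forecaster judged that these helps would not change the cost dramatically.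

Where on the path should the saddle point lie? The forecaster expected the product to lie above the open chain in energy. The forecaster inferred that the transition state would therefore lie toward the product side. The forecaster concluded that the new bond should already be rather short there.

What does the calculation give for the geometry? The transition state has the reacting atoms in a ring of four, and it shows a single imaginary frequency of 527i cm-1. The calculation gives a C6-C9 distance of 2.13 Å at the transition state. At the far side of the closure the calculation gives a C6-C9 distance of 1.55 Å at the product end of the path. As for the course of the path, the path has a single stage.

How far have the bonds changed at that point? A word on terms: by bond order is meant the Wiberg bond order in the IAO basis, by charge the IAO charge, at B3LYP-D3(BJ)/def2-SVP. The calculation gives a bond order of 0.41 for C6-C9 at the transition state, and C6-C9 has covered 41% of the way to its product bond order. Along the chain it gives a bond order of 1.37 for C2-C9, a bond order of 1.44 for C2-N8 and a bond order of 1.28 for C6-N8.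

How is the charge spread over the two ends that meet? On the allene carbon the calculation gives -0.04 e on C9 at the reactant end of the path and -0.14 e on C9 at the transition state. On the carbon with the hydroxy group it gives 0.38 e on C6 at the reactant end of the path and 0.37 e on C6 at the transition state.

Now the energies, with their convention: energies are given in electronic energy at ωB97M-V/def2-TZVP//B3LYP-D3(BJ)/def2-SVP in the gas phase, unless something else is named, and a barrier is counted from the minimum at the reactant end of the path. The calculation gives a 32.9 kcal/mol barrier in electronic energy above the minimum at the reactant end of the path at ωB97M-V/def2-TZVP//B3LYP-D3(BJ)/def2-SVP in the gas phase. For the closure as a whole it gives a reaction energy of -0.6 kcal/mol in electronic energy between the minima at the two ends of the path at ωB97M-V/def2-TZVP//B3LYP-D3(BJ)/def2-SVP in the gas phase.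

What became of the forecast, item by item? On the barrier: the blind forecast of 36.0 kcal/mol for the barrier in electronic energy above the minimum at the reactant end of the path at ωB97M-V/def2-TZVP//B3LYP-D3(BJ)/def2-SVP in the gas phase came out 3.1 kcal/mol too high. On the length of the new bond: the blind forecast of 2.05 Å for C6-C9 at the transition state came out 0.08 Å too short, which counts as a hit. On the place of the saddle point along the path: the blind forecast that the transition state would be late does not hold: the transition state is central.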